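Note to self on this one: `C(C)(C)(n1ncc([c:6](c1=O)[Cl:1])OCc1oc(nn1)-c1cc(F)ccc1)C.[c:9]1(ccc(F)cc1)[O-:8]>>CC(n1ncc(OCc2nnc(-c3cc(F)ccc3)o2)[c:6]([O:8][c:9]2ccc(F)cc2)c1=O)(C)C.[Cl-:1]`. The forecaster's first thought was that the anion and the neutral ring should bind tightly in the gas phase, and that this binding would count against the barrier. The change drawn is an attack by an anionic nucleophile on an aromatic carbon that bears a halogen. C6 carries the chlorine, and O8 carries the negative charge of the 4-fluorophenoxide. C6-O8 forms and C6-Cl1 breaks.

The forecaster judged the activation at C6 to be moderate only. It reasoned that attack there would push charge onto the neighbouring ring carbon and on through the carbon-nitrogen double bond onto the ring nitrogen, which should give a reasonable anion. The carbonyl next to C6 was thought to help mainly by induction. The forecaster expected the alkoxy group on the next carbon to slow the attack somewhat, since it would donate electrons into the position taking up negative charge. The oxygen of that group was thought to withdraw by induction, which should offset this in part. The forecaster judged the 4-fluorophenoxide a soft and weak oxygen nucleophile, and it reasoned that such a partner would gain less from bond formation than an alkoxide. Chloride was thought to be a good leaving group. The forecaster expected an almost concerted step or a very shallow adduct. The forecaster pictured a carbon-oxygen bond substantially formed but long at the highest point, with C6-Cl1 stretched beyond its usual length as C6 pyramidalised and chloride began to depart. The forecaster concluded with one number for the barrier.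

Now to what the calculation holds. Energies first: gas-phase electronic energy is meant, measured from the complex of the two partners. The neural network potential OrbMol v2 produced both energies and geometries. Across the drawn step there is a reaction energy of -12.1 kcal/mol, between the two end minima, where the products lie together as one complex. Now the height of the saddle point: the calculation finds a barrier of 21.4 kcal/mol. The blind forecast of 13.0 kcal/mol for the barrier came out 8.4 kcal/mol too low. The start is one located arrangement of the partners, in one conformer, which need not be the lowest.

Next, the bonds. For these, the charges and the Wiberg bond orders were taken from GFN2-xTB. The computed structure has C6-O8 with a bond order of 0.56 at the transition state, C6-Cl1 with a bond order of 0.93 and C9-O8 with a bond order of 1.15.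

Lengths now. For the carbon-oxygen bond at C6, the optimised geometries have a C6-O8 length of 1.36 Å at the path's end and C6-O8 at 1.72 Å in the transition state. The guess of 1.88 Å for C6-O8 proved 0.16 Å too long. For the bond to chlorine, the computed structures show C6-Cl1 of length 1.71 Å at the path's reactant end and C6-Cl1 at 1.77 Å in the transition structure. The guess of 2.02 Å for C6-Cl1 ended up 0.25 Å too long. The potential imitates ωB97M-V/def2-TZVPD. One shift fitted to DFT on similar steps lowered the energy of the saddle point by three tenths of a kcal/mol.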